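Notes for later: one step, read from the structures.

Start at the reactant end of the path, where no bond has begun to change, and write the step down as drawn: `COC[C:4](C)=[O+:5][BH3-:3]>>COC[C@H:4](C)[O:5][BH2:3]`. As drawn, from left to right, this step is a hydride shift from boron to carbon in the Lewis adduct of a borane and a carbonyl compound.

On the left stands the adduct, `COC[C:4](C)=[O+:5][BH3-:3]`. The carbonyl oxygen O5 is joined to boron, B3, and the drawing puts a formal plus charge on O5 and a formal minus charge on B3. B3 carries three hydrogens: H3, the one that travels, and two others that stay on boron throughout. C4 is the carbonyl carbon, doubly bonded to O5, and it has no hydrogen of its own. Its two other neighbours are carbons, which makes the carbonyl compound a ketone. One neighbour belongs to a methyl group. The other is the methylene of a methoxymethyl group, and that methylene carries the ether oxygen with its terminal methyl. Neither group on C4 has a bond that changes in this step.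

Now read across the arrow. One bond forms, H3-C4, and one breaks, B3-H3. C4-O5 drops to a single bond. B3-O5 is drawn as a single bond on both sides of the arrow. No atom enters or leaves, so everything happens inside one molecule.

On the right stands `COC[C@H:4](C)[O:5][BH2:3]`. The formal charges are gone. O5 now links C4 and B3 through two single bonds, and B3 has three neighbours: O5 and the two hydrogens it kept. C4 has four different groups around it: the former H3, O5, the methyl group and the methoxymethyl group. It is therefore a stereocentre in the product, with the configuration as drawn, whereas the same atom in the reactant has three neighbours and is no stereocentre.

That settles what changes. Two questions are left: where on the path between these two structures does the saddle point stand, and where does this step stand among others of its class?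

Counted from the minimum at the reactant end of the path, the energies are electronic, at B3LYP-D3(BJ)/def2-SVP in the gas phase; how far a bond has come is measured by the share made of its change in Wiberg bond order from end to end of the path. 15.5 kcal/mol up to the saddle point, -33.3 kcal/mol from end to end of the path. The saddle point has H3-C4 at 2.15 Å (bond order 0.04) and B3-H3 at 1.24 Å (bond order 0.91). 4%: so far, on the mean, the two forming and breaking bonds have come at the saddle point; over 180 steps of the class, computed alike, the median is 11%, and the middle eight tenths run from 4% to 14%: this step lies at the lower edge of that span, within a point of its end. Cut in two at their median reaction energy, -37.6 kcal/mol, these steps part so: the more downhill half has its saddle points at a median of 12%, the other half at 9%: 3 points apart, the more downhill half the further along, but step by step the tie is weak (a correlation of -0.23 between reaction energy and progress; short of -0.50): in this class the two halves do not part clearly; this step is of the less downhill half. Three classes computed alike, in the order of their median reaction energies, each with that median and with the median of how far the bonds have come at its saddle points: this step's own class, 180 steps: -37.6 kcal/mol, 11%; 136 steps of the kind a [4+2] cycloaddition of an alpha-oxoketene with a carbonyl compound to a 1,3-dioxin-4-one: -22.6 kcal/mol, 24%; 72 steps of the kind a [2,3]-sigmatropic rearrangement of a propargylic sulfenate to an allenyl sulfoxide: +4.1 kcal/mol, 50%. On a next step of this step's class allow for 7 points to either side of the class's median: eight of ten or more of its steps lie within that. At the more reliable ωB97M-V/def2-TZVP the median reaction energy for the [2,3]-sigmatropic rearrangement of a propargylic sulfenate to an allenyl sulfoxide would be about -4 kcal/mol in place of +4.1 kcal/mol, so over half of the steps counted for it are downhill, not uphill.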